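`Fc1c(F)c(F)c([C:8]([C:7]2=[C:1]([CH3:9])CCC2)=[O:3])c(F)c1F>>Fc1c(F)c(F)c(/[C:8](=[C:7]2\CCC[C:1]2=[CH2:9])[OH:3])c(F)c1F`

`CC(C)[C:8]([C:7]1=[C:1]([CH3:9])CCC1)=[O:3]>>CC(C)/[C:8](=[C:7]1\CCC[C:1]1=[CH2:9])[OH:3]`

Taken from left to right as drawn, each of the two reactions is a [1,5] sigmatropic shift of hydrogen from a methyl group, cis to the carbonyl group, to the oxygen of an enone or enal, giving a dienol.

The pentafluorophenyl member and the isopropyl member share one frame, a five-membered carbon ring that holds C1 and C7. On the left-hand side of each reaction, these two ring atoms are joined by a double bond. C1 carries the methyl carbon C9, and C7 carries the ketone carbon C8, with O3 as the ketone oxygen. On the right-hand side of each reaction stands the dienol. There, C9 is a methylene end outside the ring, C8 is joined to the ring by a double bond, and O3 is a hydroxyl oxygen bearing the former H9.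

In both reactions, the O3-H9 bond is new on the right-hand side and the C9-H9 bond is gone. C9-C1 rises to a double bond and C7-C8 rises to a double bond. C1-C7 drops to a single bond and C8-O3 drops to a single bond.

The one group that is changed stands on C8. The pentafluorophenyl member has a benzene ring there, with five fluorine atoms on it. The isopropyl member has a carbon bearing two methyl groups. On both sides of each reaction the group sits directly on C8, an atom whose bonds change: on the ketone carbon at the left, on the carbon bearing the hydroxyl group at the right.

Neither kind of energy has structures of its own: structures and harmonic frequencies are those of B3LYP-D3(BJ)/def2-SVP; what is compared throughout is the reaction energy at B3LYP-D3(BJ)/def2-SVP in the gas phase; either member's reaction energy is a difference between the reactant and the product, each at its lowest located minimum: right-hand side less left-hand side; reaction energies are ranked with their signs, the more negative being the lower, and not ranked at 1.0 kcal/mol or less apart; in the free energies the temperature is 298.15 K and each molecule is an ideal gas at 1 atm.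

The pentafluorophenyl member's reaction energy in electronic energy amounts to 11.6 kcal/mol, the isopropyl member's to 13.4 kcal/mol; the pentafluorophenyl member's reaction energy is the lower of the two, by 1.8 kcal/mol.

In free energy the pentafluorophenyl member shows a reaction energy of 13.3 kcal/mol, the isopropyl member one of 14.7 kcal/mol: the pentafluorophenyl member is lower in reaction energy by 1.4 kcal/mol.

Subtracting the pentafluorophenyl member's reaction energy from the isopropyl member's gives the energy of a formal exchange: the isopropyl member's reaction forwards, the pentafluorophenyl member's backwards.

Between electronic energy and free energy the shifts in reaction energy are +1.7 kcal/mol for the pentafluorophenyl member, +1.3 kcal/mol for the isopropyl member; the difference reads +1.8 kcal/mol in electronic energy and +1.4 kcal/mol in free energy and so changes by 0.4 kcal/mol.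

Within the class (148 counted pairs from 120 reactions), signs aside, the median is 1.3 kcal/mol for a reaction energy's shift and 0.3 kcal/mol for a difference's change, and 0.5 kcal/mol bounds the change in eight pairs out of ten; ranking is possible in electronic energy for 89 pairs: in free energy the ranking comes out the same in 77, opposite in none, too close to call in 12; this pair was itself counted for the class.

For one more pair from the class, the difference in electronic energy is kept as the estimate in free energy, with 0.5 kcal/mol either way covering eight cases out of ten; in 77 of the 89 ranked pairs the lower member stays the same; a difference changes by 0.3 kcal/mol in the median, a reaction energy on its own shifts by 1.3 kcal/mol: at least twice as much; the counts compare one setting with the other and give no verdict on the harmonic treatment.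

This pair's own difference changes by 0.4 kcal/mol between the two settings, within the rule's 0.5 kcal/mol; the pentafluorophenyl member stays the lower member, in electronic energy and in free energy.

How often such an estimate holds was counted on some computed cases of the class; for further cases it may hold less often.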